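I start with what is drawn. The enamine `C[NH:3][CH:8]=C(C)C` has N3 bonded to C8. N3 also carries a methyl group and one hydrogen. C8 carries one hydrogen and is doubly bonded to a carbon with two methyl groups. The other molecule is `O=[C:1]=[O:7]`: C1 in the middle, doubly bonded to O7 and to a second oxygen.

Now the product, `C[NH:3][C:1](=O)[O:7][CH:8]=C(C)C`. Here C1 and O7 stand between N3 and C8. I go through the bonds. C1-N3 forms. C8-O7 forms. N3-C8 breaks. C1-O7 drops to a single bond. The second oxygen on C1 stays doubly bonded as drawn. The double bond at C8 stays where it was.

I write it out whole: `CC(C)=[CH:8][NH:3]C.O=[C:1]=[O:7]>>CC(C)=[CH:8][O:7][C:1](=O)[NH:3]C`.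

Which atoms take part? N3, C8, O7 and C1. At the saddle point these reacting atoms form a ring of four atoms. The saddle point and the minima on both sides were optimised at B3LYP-D3(BJ)/def2-SVP. Every other level is a single point on those geometries.

How high is the barrier? And how does the number differ from level to level? I fix the convention before any energy: energies are given in electronic energy at B3LYP-D3(BJ)/def2-SVP in the gas phase, unless something else is named, and a barrier is counted from the separated molecules.

For the geometry's own level, the calculation finds a barrier of 62.0 kcal/mol in electronic energy above the separated molecules at B3LYP-D3(BJ)/def2-SVP in the gas phase.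

Next I take the level of the same name with the dispersion term left off. Here I get a barrier of 66.5 kcal/mol in electronic energy above the separated molecules at B3LYP/def2-SVP//B3LYP-D3(BJ)/def2-SVP in the gas phase. As for the shift, set against B3LYP-D3(BJ)/def2-SVP, B3LYP/def2-SVP//B3LYP-D3(BJ)/def2-SVP raises the barrier, counted from the separated molecules, by 4.4 kcal/mol, both in electronic energy in the gas phase.

Two levels are still open. The single points yield a barrier of 65.7 kcal/mol in electronic energy above the separated molecules at M06-2X/def2-TZVP//B3LYP-D3(BJ)/def2-SVP in the gas phase. Set against B3LYP-D3(BJ)/def2-SVP, M06-2X/def2-TZVP//B3LYP-D3(BJ)/def2-SVP raises the barrier, counted from the separated molecules, by 3.6 kcal/mol, both in electronic energy in the gas phase.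

One level remains. It comes out as a barrier of 64.1 kcal/mol in electronic energy above the separated molecules at ωB97M-V/def2-TZVP//B3LYP-D3(BJ)/def2-SVP in the gas phase. Set against B3LYP-D3(BJ)/def2-SVP, ωB97M-V/def2-TZVP//B3LYP-D3(BJ)/def2-SVP raises the barrier, counted from the separated molecules, by 2.0 kcal/mol, both in electronic energy in the gas phase.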